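Question: for the fragmentation `C=[C:4]([OH:8])[CH:7](N)[C:6](=O)O>>C=[C:4]=[CH:7]N.O=[C:6](O)[OH:8]`, what does a forecast made from the structures alone say about the barrier, the transition state and the two breaking bonds, and what does the calculation give?

The forecaster could see the drawn structures, the list of bonds that change, and the level and medium asked for. It could see no energy, no length and no bond order. The reactant `C=[C:4]([OH:8])[CH:7](N)[C:6](=O)O` carries a hydroxyl group on C4, an amino group on C7 and a carboxyl group whose carbon is C6. The products are `C=[C:4]=[CH:7]N` and `O=[C:6](O)[OH:8]`. Between these pictures C6-O8 forms, C7-C6 breaks and C4-O8 breaks, and C7-C4 rises to a double bond. The reacting atoms C4, O8, C6 and C7 form a ring of four atoms at the transition state.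

The forecaster reasoned that a four-membered ring would be a cramped arrangement for handing an oxygen from one carbon to another. It reasoned that giving up a carbon-carbon bond in the same event should add to the cost. The forecaster thought the amino group on C7 could feed electron density into the new double bond, and it thought the two oxygens on C6 would help that carbon accept O8. The forecaster held that a hydroxyl oxygen would leave an alkene carbon reluctantly. On balance a high barrier was expected. The forecaster judged that the products would gain no special stabilisation, so it expected a central transition state. Both breaking bonds were expected to be stretched but still partly intact, and the forecaster guessed that C7-C6 would be the longer of the two.

Now the geometry. The saddle point shows 1.55 Å for C6-O8 and 1.78 Å for C7-C6 and 2.00 Å for C4-O8 at the transition state. A word on definitions comes next: the charges are IAO charges and the bond orders are of Wiberg's kind, in the IAO basis, at B3LYP-D3(BJ)/def2-SVP on the data set's geometries. The ring at the saddle point has a C6-O8 bond order of 0.69 at the transition state, a C7-C6 bond order of 0.57 and a C4-O8 bond order of 0.32. The fourth side of the ring shows a C7-C4 bond order of 1.25. On how much of its change each bond has made: C6-O8 has made 64% of its change in bond order, C7-C6 has made 38% of its change in bond order, and C4-O8 has made 70% of its change in bond order. For the two breaking bonds, C4-O8 is further along than C7-C6 at the transition state, and for the new bond against the carbon-carbon bond, at the transition state, C6-O8 is further along than C7-C6. On average, the three forming and breaking bonds have made 57% of their change in bond order on average at the transition state, and the calculation gives a synchronicity of 0.83 at the transition state. The charges in the ring are a charge of 0.58 e on C6 at the transition state and a charge of -0.52 e on O8.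

The energies need a convention: unless something else is named, an energy here is an electronic energy at B3LYP-D3/TZVP in the gas phase, and a barrier is counted from the reactant as the data set optimised it on its own. The energies are the RGD1 data set's own, at B3LYP-D3/TZVP; the set assigned the saddle point to this reaction with a trained classifier and reports no path followed from it at a DFT level; bond orders and charges are ours, at B3LYP-D3(BJ)/def2-SVP on the data set's geometries. The calculation gives a 79.0 kcal/mol barrier in electronic energy at B3LYP-D3/TZVP in the gas phase (above the reactant as the data set optimised it on its own). For the balance of the two sides it gives a reaction energy of 33.5 kcal/mol in electronic energy at B3LYP-D3/TZVP in the gas phase (between the molecules of the two sides, each as the data set optimised it on its own). The back reaction has a reverse barrier of 45.6 kcal/mol in electronic energy at B3LYP-D3/TZVP in the gas phase (above the separate products, each as the data set optimised it on its own).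

The verdicts go item by item. On the height: the blind forecast of 62.0 kcal/mol for the barrier in electronic energy at B3LYP-D3/TZVP in the gas phase (above the reactant as the data set optimised it on its own) came out 17.0 kcal/mol too low. On the position of the saddle point: the blind forecast that the transition state would be central holds: the saddle point is central. On the carbon-carbon bond: the blind forecast of 2.05 Å for C7-C6 at the transition state came out 0.27 Å too long. On the carbon-oxygen bond that breaks: the forecast of 1.95 Å for C4-O8 came out 0.05 Å too short, which counts as a hit.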